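The bonds to be made and broken carry their atom labels in `C[C@@H:5]([CH2:3]C#N)[N+:8](C)(C)[O-:6]>>C/[CH:5]=[CH:3]\C#N.C[N:8](C)[OH:6]`. The step drawn here, read from left to right, is a Cope elimination. H3 passes from C3 to O6: H3-C3 breaks and H3-O6 forms. C5-N8 breaks as well. C3-C5 rises to a double bond. The starting molecule, `C[C@@H:5]([CH2:3]C#N)[N+:8](C)(C)[O-:6]`, is an amine oxide: N8 bears a formal plus charge and two methyl groups, and O6, bonded to N8, bears a formal minus charge. C5, the stereocentre, carries N8, a methyl group and one hydrogen. C3, bonded to C5, is a methylene carbon carrying the cyano group. The products are the nitrile `C/[CH:5]=[CH:3]\C#N`, drawn with its methyl and cyano groups cis, and the dimethylhydroxylamine `C[N:8](C)[OH:6]`, whose O6 is bonded to N8 and the former H3. One level serves throughout, B3LYP-D3(BJ)/def2-SVP, and the energies are electronic; barriers are heights above the reactant at its lowest located minimum; a solvent model enters by single points alone, on the geometries optimised in the gas phase. For this step a barrier of 11.5 kcal/mol in the gas phase stands beside one of 11.9 kcal/mol in a conductor-like polarizable continuum model of toluene: a change of +0.4 kcal/mol. With 73 steps of this class counted, a median shift of +2.4 kcal/mol is found, and a span of +1.4 kcal/mol to +3.0 kcal/mol for eight of ten; this step belongs to those counted and lies below that span. Turning to a further step of this class, the estimate of the barrier in the conductor-like model of toluene is the value in the gas phase plus 2.4 kcal/mol; that estimate has a margin of 1.0 kcal/mol, the span's greatest distance from the median; such a margin leaves the continuum model's own error aside. For the step at hand, 11.5 kcal/mol plus 2.4 kcal/mol gives 13.9 kcal/mol; in the conductor-like model of toluene the calculation finds 11.9 kcal/mol; the two lie 2.0 kcal/mol apart, outside the margin; with nothing added the gap would be 0.4 kcal/mol: on this step the rule does worse than leaving the barrier as it is.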